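`C1CC1[N+:9](=[CH2:1])[O-:4].COC(=O)[C:3]#[N:8]`

Which bonds have to be made and broken here, and between which atoms? Read them off the labels in this line, and keep your eye on C1, N8, O4 and C3: `C1CC1[N+:9](=[CH2:1])[O-:4].COC(=O)[C:3]#[N:8]>>COC(=O)[C:3]1=[N:8][CH2:1][N:9](C2CC2)[O:4]1`. As drawn, from left to right, this step is a 1,3-dipolar cycloaddition of a nitrone to a nitrile.

Take the left-hand molecule. Its methylene carbon, C1, bears two hydrogens and is double-bonded to N9. N9 carries the formal positive charge and a cyclopropyl group, and it has a single bond to O4, which carries the formal negative charge. You are looking at a chain of three atoms, C1, N9 and O4, with C1 and O4 at its ends.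

And the other molecule? Its reacting atoms are the two atoms of a carbon-nitrogen triple bond, C3 and N8. N8 is the terminal atom and bears nothing else. C3 bears the carbonyl carbon of a methyl ester group.

Which new bonds do you need? There are two. C1-N8 forms, joining the methylene end of the one molecule to the nitrogen of the other. O4-C3 forms, joining the oxygen to the nitrile carbon.

Which existing bonds change as drawn? C1-N9 drops to a single bond, and N8-C3 drops to a double bond. What is broken outright? As drawn, nothing is: every atom stays attached to the neighbours it began with. At the saddle point the reacting atoms form a ring of five atoms.

The product is a neutral five-membered ring of C3, N8, C1, N9 and O4, with both formal charges gone. In it C1 bears two hydrogens between two nitrogens, C3 bears O4 and the ester group and keeps its double bond to N8, and N9 keeps its cyclopropyl group.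

B3LYP-D3(BJ)/def2-SVP for energies, geometries and harmonic frequencies alike, ideal gases at 298.15 K and 1 atm each; in this class two molecules meet at the saddle point, and barriers count from the separated molecules. From electronic to Gibbs free energy a barrier adds three changes: zero-point energy, thermal enthalpy, and entropy times minus the temperature. A correction of +14.0 kcal/mol leads from 6.1 kcal/mol in electronic energy to 20.1 kcal/mol in free energy. The entropy term alone comes to +13.0 kcal/mol: at the saddle point two molecules move as one unit, and free motion has turned into vibration. Over 49 counted reactions of the class: a median of +14.1 kcal/mol, +13.5 kcal/mol to +14.8 kcal/mol for four in five; here it lies inside that range. For a further reaction of the class: its electronic barrier plus 14.1 kcal/mol, margin 0.7 kcal/mol: enough in at least four of five counted reactions. For this reaction the sum is 20.2 kcal/mol, the computed barrier 20.1 kcal/mol: a gap of 0.1 kcal/mol, inside the margin.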